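Start with the groups, as drawn in `C=[C:8]([O:9][C:2](=O)O)[N:4](C)N>>C[N:4](N)[C:2](=O)O.C=[C:8]=[O:9]`: C8 carries a methylene end on its double bond, plus O9 and N4; O9 links C8 to C2, and C2 carries a carbonyl oxygen and a hydroxyl group; N4 carries a methyl group and an amino group. This step is classed by the bonds that change in it: a carbon-nitrogen bond forms, a carbon-nitrogen bond breaks, a carbon-oxygen bond breaks and a carbon-oxygen single bond becomes a double bond; the other members are steps that start from one molecule, taken from two public data sets and computed anew, that share this pattern. For the class it counts which bonds change and which of them share an atom, nothing else in the molecule; no member has more than 10 non-hydrogen atoms. Read as a whole molecule, the reactant is a monoester of carbonic acid whose ester oxygen O9 is bonded to an alkene carbon, and that alkene carbon also bears the methylated nitrogen of a hydrazine unit. All of it is drawn neutral, with no formal charge anywhere. N4 is the atom that changes partner: N4-C8 breaks and the new bond N4-C2 forms. C2-O9 breaks in the same step, and C8-O9 rises to a double bond. At the saddle point the reacting atoms C8, O9, C2 and N4 form a ring of four atoms. Two molecules come out. One is a carbamic acid, new in it the bond from N4 to C2, with N4 now bearing the carbonyl carbon in place of the alkene carbon. The other is ketene, where C8 now bears the methylene end and O9, each by a double bond. Electronic energies in the gas phase, barriers from the minimum at the reactant end of the path; both levels on geometries from B3LYP-D3(BJ)/def2-SVP. The barrier of this step: 30.5 kcal/mol at M06-2X/def2-TZVP; 28.6 kcal/mol at ωB97M-V/def2-TZVP; the move, -1.9 kcal/mol. Among the 128 steps of its class computed alike the median move is -2.5 kcal/mol; between -3.8 kcal/mol and -1.5 kcal/mol lie eight of ten: this step lies inside that span. Take the barrier at M06-2X/def2-TZVP of a next step computed alike and add the median of its class; the barrier at ωB97M-V/def2-TZVP should lie within 1.3 kcal/mol of that: in the class itself that held for eight of ten or more of the steps. If nothing is added, this step's barrier at M06-2X/def2-TZVP is 1.9 kcal/mol off the one at ωB97M-V/def2-TZVP; the sum with the median, 28.0 kcal/mol, is 0.6 kcal/mol off, within the allowance. This step is itself among the 128 steps counted.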